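Start with what is drawn. One partner is `CC(=O)O`, written with labels as `C[C:3](=O)[OH:4]`: the carbonyl carbon C3 carries a methyl group, a doubly bonded oxygen and the hydroxyl oxygen O4. The other partner is `NC(O)O`, with labels `N[CH:2](O)O`: carbon C2 carries an amino group, two hydroxyl groups and the hydrogen H2. The products are `C[C:3](=O)[C:2](N)(O)O` and water. To get there, C2-C3 forms and H2-O4 forms, while C2-H2 breaks and C3-O4 breaks. The whole change is `C[C:3](=O)[OH:4].N[CH:2](O)O>>C[C:3](=O)[C:2](N)(O)O.[OH2:4]`. The four reacting atoms C2, C3, O4 and H2 make up a ring of four atoms at the transition state.

What would one expect from the drawing alone? The forecaster reasoned that the amino group and the two hydroxyl groups on C2 would support the carbon left behind once H2 departs. It reasoned that C3 would be a reluctant partner for attack, and that O4 could leave only once it had received H2. The forecaster therefore expected the hydrogen to move at the outset, with H2-O4 changing before C2-C3. The carbon-carbon bond was expected to close only beyond the saddle point, while the carbon-oxygen bond of the acid gave way. The forecaster pictured a path in two stages through one transition state. It thought that this transition state would be late, since the heavy atoms should already be rearranged when the hydrogen had arrived. The forecaster also argued that a hydrogen leaving carbon, a reluctant carbonyl carbon and water expelled through a tight ring should make the barrier very high.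

Now the path itself, from the reactant end. Two conventions are needed for it: energies are given in electronic energy at B3LYP-D3(BJ)/def2-SVP in the gas phase, unless something else is named, and a barrier is counted from the complex of the two partners, and bond orders are Wiberg bond orders in the IAO basis.

Look at the start of the stretch for where the two carbons stand and where H2 sits between C2 and O4: at 1% of the stretch of the path in which the bonds change the electronic energy at B3LYP-D3(BJ)/def2-SVP in the gas phase is 28.5 kcal/mol above the complex of the two partners, with C2-C3 at 2.51 Å (bond order 0.02), H2-O4 at 1.83 Å (0.01), C2-H2 at 1.06 Å (0.83), C3-O4 at 1.37 Å (1.03).

The next thing to ask is where the top of the path lies. In the calculation, the transition state lies at 37% of the stretch of the path in which the bonds change. On that position: the blind forecast that the transition state would be late does not hold: judged by how far the bond changes have come, the transition state is central.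

How high is that top? The optimised saddle point stands for a barrier of 83.0 kcal/mol in electronic energy above the complex of the two partners at B3LYP-D3(BJ)/def2-SVP in the gas phase. A second energy on the same geometry gives a barrier of 85.0 kcal/mol in electronic energy above the complex of the two partners at ωB97M-V/def2-TZVP//B3LYP-D3(BJ)/def2-SVP in the gas phase. As for the height, the blind forecast of 58.0 kcal/mol for the barrier in electronic energy above the complex of the two partners at B3LYP-D3(BJ)/def2-SVP in the gas phase came out 25.0 kcal/mol too low.

Then the hydrogen, which has one bond to give up and one to make. For this pair the computed path says that along the path C2-H2 and H2-O4 change together. Regarding the sequence of the hydrogen's new bond and the carbon-carbon bond, the blind forecast that H2-O4 would change before C2-C3 along the path stays open: the calculation does not settle it. The forecast that the path would run in two stages does not hold: the path has a single stage.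

Past the top, the thing to watch is what remains between C3 and the departing water, and how the two carbons now stand: at 75% of the stretch of the path in which the bonds change the electronic energy at B3LYP-D3(BJ)/def2-SVP in the gas phase is 34.7 kcal/mol above the complex of the two partners, with C2-C3 at 1.76 Å (bond order 0.78), H2-O4 at 0.99 Å (0.78), C2-H2 at 2.30 Å (0.00), C3-O4 at 1.95 Å (0.26).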